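Before any energy, I look at what sits on the reacting atoms in the drawing: `C[N:3]=[N+:1]=[N-:4].c1coc([C:9]#[CH:6])c1>>C[n:3]1[n:1][n:4][c:9](-c2ccco2)[cH:6]1`. On the azide, N3 carries the methyl group, N1 in the middle carries the plus charge, and N4 at the end carries the minus charge and no substituent. On the alkyne, C9 carries the furyl ring and C6 holds just its hydrogen. Two new bonds have to form, N3-C6 and N4-C9, and the product has a five-membered ring of three nitrogens and two carbons. In that ring, C6 stands between the methyl-bearing N3 and the furyl-bearing C9.

As drawn, from left to right, this step is a 1,3-dipolar cycloaddition of an azide to an alkyne.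

The forecaster expected a slow step, with the bending of both partners as the main cost. It thought the methyl and furyl groups would give only a slight electronic help. The forecaster expected the reaction to run downhill, since two pi bonds would be traded for two sigma bonds and an aromatic ring would form.

To put energies on all this, the level is ωB97M-V/def2-TZVP//B3LYP-D3(BJ)/def2-SVP in the gas phase, the energies are given in electronic energy and a barrier is counted from the separated molecules, unless something else is named. The climb to the saddle point comes out as a barrier of 18.1 kcal/mol at ωB97M-V/def2-TZVP//B3LYP-D3(BJ)/def2-SVP in the gas phase, in electronic energy, above the separated molecules. The blind forecast of 25.0 kcal/mol for the barrier in electronic energy above the separated molecules at ωB97M-V/def2-TZVP//B3LYP-D3(BJ)/def2-SVP in the gas phase lies 6.9 kcal/mol over the calculated value.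

That is the bare electronic figure, and a chemist can ask for other kinds of energy at the same saddle point. Zero-point energy comes in with a barrier of 18.9 kcal/mol at ωB97M-V/def2-TZVP//B3LYP-D3(BJ)/def2-SVP in the gas phase, in electronic energy with zero-point energy, above the separated molecules. The enthalpy of activation is the heat that must go in, at constant pressure, to bring the separated molecules up to the saddle point. For the enthalpy, the calculation has a barrier of 18.5 kcal/mol at ωB97M-V/def2-TZVP//B3LYP-D3(BJ)/def2-SVP in the gas phase, in enthalpy, above the separated molecules. Free energy comes as a barrier of 30.8 kcal/mol at ωB97M-V/def2-TZVP//B3LYP-D3(BJ)/def2-SVP in the gas phase, in free energy (harmonic, 1 atm), above the separated molecules. Going from electronic energy to free energy (harmonic, 1 atm) at B3LYP-D3(BJ)/def2-SVP in the gas phase raises the barrier, counted from the separated molecules, by 12.7 kcal/mol. With the low modes handled after Grimme, the same saddle point stands at a barrier of 31.5 kcal/mol at ωB97M-V/def2-TZVP//B3LYP-D3(BJ)/def2-SVP in the gas phase, in free energy (low modes after Grimme, 1 atm), above the separated molecules. A change of standard state brings a barrier of 29.6 kcal/mol at ωB97M-V/def2-TZVP//B3LYP-D3(BJ)/def2-SVP in the gas phase, in free energy (low modes after Grimme, 1 M), above the separated molecules. Its harmonic counterpart is a barrier of 29.0 kcal/mol at ωB97M-V/def2-TZVP//B3LYP-D3(BJ)/def2-SVP in the gas phase, in free energy (harmonic, 1 M), above the separated molecules.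

Now keep the structures as they are and swap the method. One set of structures, the saddle point and the minima on both sides as optimised at B3LYP-D3(BJ)/def2-SVP, gives a barrier in electronic energy above the separated molecules in the gas phase of 12.8 kcal/mol at B3LYP-D3(BJ)/def2-SVP, 17.2 kcal/mol at B3LYP/6-31G(d), 16.3 kcal/mol at M06-2X/6-31G(d) and 18.1 kcal/mol at ωB97M-V/def2-TZVP. Two of those values are worth setting against the first one. Set against B3LYP-D3(BJ)/def2-SVP, B3LYP/6-31G(d)//B3LYP-D3(BJ)/def2-SVP raises the barrier, counted from the separated molecules, by 4.4 kcal/mol; both barriers are in electronic energy in the gas phase. Likewise, set against B3LYP-D3(BJ)/def2-SVP, M06-2X/6-31G(d)//B3LYP-D3(BJ)/def2-SVP raises the barrier, counted from the separated molecules, by 3.5 kcal/mol; both barriers are in electronic energy in the gas phase.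

What remains is where the step leads. The path ends with a reaction energy of -73.8 kcal/mol at ωB97M-V/def2-TZVP//B3LYP-D3(BJ)/def2-SVP in the gas phase, in electronic energy, between the minima at the two ends of the path. The geometry's own level gives a reaction energy of -71.7 kcal/mol at B3LYP-D3(BJ)/def2-SVP in the gas phase, in electronic energy, between the minima at the two ends of the path. The free molecules show a reaction energy of -77.4 kcal/mol at ωB97M-V/def2-TZVP//B3LYP-D3(BJ)/def2-SVP in the gas phase, in electronic energy, between the separate, relaxed molecules of the two sides. The blind forecast of -58.0 kcal/mol for the reaction energy in electronic energy between the separate, relaxed molecules of the two sides at ωB97M-V/def2-TZVP//B3LYP-D3(BJ)/def2-SVP in the gas phase lies 19.4 kcal/mol over the calculated value.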